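`FC(F)[C:2]#[N+:6][CH-:7][C:3]1=[C:5]([CH3:1])CCC1>>FC(F)/[CH:2]=[N:6]/[CH:7]=[C:3]1/CCC[C:5]1=[CH2:1]`

`CCC[C:2]#[N+:6][CH-:7][C:3]1=[C:5]([CH3:1])CCC1>>CCC/[CH:2]=[N:6]/[CH:7]=[C:3]1/CCC[C:5]1=[CH2:1]`

Read from left to right, both reactions drawn here are of one class: each is a [1,6] shift of hydrogen from a methyl group, cis to the dipole on the far carbon of the vinyl group, to the nitrile carbon of a C-vinyl nitrile ylide, giving a 2-azatriene.

Same in both, the difluoromethyl member and the propyl member: a five-membered carbon ring with one double bond in it. That ring double bond joins C3 and C5. C5 carries the methyl group, whose carbon is C1 and which holds H1 among its hydrogens. C3 carries C7, which has one hydrogen and the formal minus charge. C7 is bonded to N6, which has the formal plus charge, and N6 is triple-bonded to C2. One bond forms and one breaks, both to the same hydrogen: H1-C1 breaks and H1-C2 forms. In the same step C1-C5 rises to a double bond, C3-C7 rises to a double bond, and C5-C3 drops to a single bond. The one group that is changed stands directly on C2, an atom that gains a bond: a difluoromethyl group in the difluoromethyl member, a propyl group in the propyl member. Each product is neutral, with a methylene end on the ring at C5 and a chain running from C3 through C7 and N6 to C2, where C2 is double-bonded to N6 and carries the former H1 beside the changed group.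

Electronic energy and the gas phase apply to every barrier here; the geometries come from B3LYP-D3(BJ)/def2-SVP for both levels; a gap is called only where it is larger than 1.0 kcal/mol; a barrier means, for both members, the height above the reactant at its lowest located minimum.

The difluoromethyl member comes to a barrier of 19.7 kcal/mol at M06-2X/def2-TZVP, the propyl member to one of 18.0 kcal/mol; the propyl member's is the lower by 1.7 kcal/mol.

For the difluoromethyl member the barrier at ωB97M-V/def2-TZVP is 18.9 kcal/mol, for the propyl member it is 17.0 kcal/mol, a gap of 1.9 kcal/mol with the propyl member as the lower.

From M06-2X/def2-TZVP to ωB97M-V/def2-TZVP the difluoromethyl member's barrier moves by -0.8 kcal/mol and the propyl member's by -1.0 kcal/mol; taken as the propyl member's barrier less the difluoromethyl member's, the gap is -1.7 kcal/mol at M06-2X/def2-TZVP and -1.9 kcal/mol at ωB97M-V/def2-TZVP, a move of 0.2 kcal/mol.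

With 162 pairs of 148 reactions of this class counted, the same change of level moves a barrier by 0.9 kcal/mol in the median and a pair's gap by 0.1 kcal/mol, sizes without sign; eight of ten gaps move by 0.3 kcal/mol or less; of the 58 pairs whose gap is called at M06-2X/def2-TZVP, the order at ωB97M-V/def2-TZVP is the same in 56, the reverse in none and too close to call in 2; the class's count takes in this pair too.

With a further pair of the class in view, the gap at M06-2X/def2-TZVP stands for the gap at ωB97M-V/def2-TZVP, give or take 0.3 kcal/mol in eight cases of ten; against a gap's 0.1 kcal/mol, a barrier's own median move is 0.9 kcal/mol: twice as much or more; these numbers leave aside how near either level comes to the truth.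

Here the gap moves by 0.2 kcal/mol, which is within the allowance of 0.3 kcal/mol; the order of the two holds, with the propyl member the lower at M06-2X/def2-TZVP as at ωB97M-V/def2-TZVP.

How often such an estimate holds was counted on some computed cases of the class; for further cases it may hold less often.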